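How high is the barrier to turning one ring against the other in this molecule? The structure is `c1c2n[n:3][c:5](-[c:1]3[c:8](cc(O)c([cH:7]3)C(N3CCc4ccccc4C3)=O)[OH:2])[n:9]2[cH:6]c(Br)c1`. The bond C5-C1 joins the two parts that turn. C5 sits in the five-membered ring of a fused bicycle holding three nitrogens, and the six-membered ring of that bicycle carries a bromine. C1 sits in a benzene ring that also bears, away from the axis, an amide carbonyl with a hydroxy group beside it. The amide nitrogen lies in a six-membered ring fused to a further benzene ring. No bond forms or breaks: this is a turn around the bond linking two aromatic rings, through the flat form. The drawing gives connections alone, and it leaves open both the angle between the rings and the cost of bringing them into line. Both energies and geometries rest on OrbMol v2 (a neural network potential). The atoms flanking the axis decide the passage, and they can be read directly from the structure. Of the four atoms beside the axis, N9 belongs to a fused ring, N3 is bare, C8 bears a hydroxy group and C7 bears a hydrogen. Which of these atoms meet as the rings pass? In the flat form N9 lines up with C7, and N3 with C8. How far from alignment do the rings stand at each of the three points? At the top of the barrier the twist of one ring against the other comes to 1°; it is about 30° in the starting form and about 30° in the final form. At the top of the barrier the torsion N9-C5-C1-C8 comes to 180°. Which contacts tighten on the two edges, and does the angle at C5 open? On the edge where N9 faces C7, the closest contact at the top of the barrier is H6···H7 at 1.76 Å, and on the edge where N3 faces C8, the closest contact at the top of the barrier is N3···H2 at 1.70 Å. The angle N9-C5-C1 reads 130° at the top of the barrier, against 127° in the starting form and 127° in the final form. The potential was fitted to ωB97M-V in def2-TZVPD. Does the axis itself respond to the turn? C5-C1 stays at 1.46 Å throughout. What remains is the cost of the passage, and whether the start and the end lie level. The zero is the starting form, with gas-phase electronic energy. The path passes through a saddle point 2.0 kcal/mol above the start. The barrier belongs to one initial conformer. The end minus the start comes to 0.6 kcal/mol, and the two count as level. The rings have a second way past each other. The passage with N9 facing C8 was not computed.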